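`O=[N+]([O-])/[CH:6]=[CH:1]/[CH:2]=[CH2:4].O=C(C(F)(F)F)[CH:5]=[CH2:7]`

Let us start with the bonds. C4-C5 forms and C6-C7 forms; those are the two new bonds, and no bond breaks outright. Look at the diene `O=[N+]([O-])/[CH:6]=[CH:1]/[CH:2]=[CH2:4]` and you see the nitro group on C6, with C4 as the methylene end of the chain. In the alkene partner `O=C(C(F)(F)F)[CH:5]=[CH2:7]`, C5 carries the trifluoroacetyl group and C7 is its methylene end. C4-C2 drops to a single bond, C1-C6 drops to a single bond, and C5-C7 drops to a single bond. C2-C1 rises to a double bond.

What comes out? A cyclohexene, `O=C(C(F)(F)F)[C@@H:5]1[CH2:4][CH:2]=[CH:1][C@@H:6]([N+](=O)[O-])[CH2:7]1`, with the nitro group and the trifluoroacetyl group on ring carbons that have one methylene carbon between them. At the saddle point the reacting atoms form a ring of six atoms, the diene is s-cis, and the approach is exo.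

Now you want an energy, and an energy needs a convention, which we state once: barriers are counted from the separated molecules; unless something else is named they are given in electronic energy, in the gas phase, at B3LYP-D3(BJ)/def2-SVP. The saddle point and the minima on both sides were optimised there, and every other level you will meet today is a single point on those structures.

How high is the barrier at the geometry's own level? The optimised structures yield a barrier in electronic energy above the separated molecules at B3LYP-D3(BJ)/def2-SVP in the gas phase that comes to 8.3 kcal/mol. And what does the ring closure return? You find a -46.6 kcal/mol reaction energy in electronic energy between the separate, relaxed molecules of the two sides at B3LYP-D3(BJ)/def2-SVP in the gas phase.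

What does a paper quoting another level tell you about this same step? Take the levels one at a time by name. We begin with the relative of the geometry's own level, where the single points give a barrier in electronic energy above the separated molecules at B3LYP/6-31G(d)//B3LYP-D3(BJ)/def2-SVP in the gas phase that comes to 17.9 kcal/mol. As for the shift, going from B3LYP-D3(BJ)/def2-SVP to B3LYP/6-31G(d)//B3LYP-D3(BJ)/def2-SVP, in electronic energy in the gas phase, raises the barrier, counted from the separated molecules, by 9.6 kcal/mol. The reaction side is a -36.6 kcal/mol reaction energy in electronic energy between the separate, relaxed molecules of the two sides at B3LYP/6-31G(d)//B3LYP-D3(BJ)/def2-SVP in the gas phase.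

Keep that basis set and change the name in front of it. Now the step has a barrier in electronic energy above the separated molecules at M06-2X/6-31G(d)//B3LYP-D3(BJ)/def2-SVP in the gas phase that comes to 10.9 kcal/mol. Here going from B3LYP-D3(BJ)/def2-SVP to M06-2X/6-31G(d)//B3LYP-D3(BJ)/def2-SVP, in electronic energy in the gas phase, raises the barrier, counted from the separated molecules, by 2.6 kcal/mol. Beside it stands a -52.6 kcal/mol reaction energy in electronic energy between the separate, relaxed molecules of the two sides at M06-2X/6-31G(d)//B3LYP-D3(BJ)/def2-SVP in the gas phase.

Two levels remain, both from one family of names. What is the answer with the first? It is a barrier in electronic energy above the separated molecules at ωB97X-D/6-311+G(d,p)//B3LYP-D3(BJ)/def2-SVP in the gas phase that comes to 14.8 kcal/mol. Against our starting level, going from B3LYP-D3(BJ)/def2-SVP to ωB97X-D/6-311+G(d,p)//B3LYP-D3(BJ)/def2-SVP, in electronic energy in the gas phase, raises the barrier, counted from the separated molecules, by 6.5 kcal/mol. The product side comes as a -48.7 kcal/mol reaction energy in electronic energy between the separate, relaxed molecules of the two sides at ωB97X-D/6-311+G(d,p)//B3LYP-D3(BJ)/def2-SVP in the gas phase.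

And the second of the pair? Its single points leave you with a barrier in electronic energy above the separated molecules at ωB97M-V/def2-TZVP//B3LYP-D3(BJ)/def2-SVP in the gas phase that comes to 15.5 kcal/mol. The accompanying value is a -47.8 kcal/mol reaction energy in electronic energy between the separate, relaxed molecules of the two sides at ωB97M-V/def2-TZVP//B3LYP-D3(BJ)/def2-SVP in the gas phase. For the shift, going from B3LYP-D3(BJ)/def2-SVP to ωB97M-V/def2-TZVP//B3LYP-D3(BJ)/def2-SVP, in electronic energy in the gas phase, raises the barrier, counted from the separated molecules, by 7.2 kcal/mol.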